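Which bonds have to be made and broken between the labelled atoms of `CC(=O)/[CH:1]=[N+:4](/C)[O-:2].CO[CH:6]=[CH2:8]>>CO[C@H:6]1[C@H:1](C(C)=O)[N:4](C)[O:2][CH2:8]1`?

As drawn, from left to right, this step is a 1,3-dipolar cycloaddition of a nitrone to an alkene.

Two bonds form, C1-C6 and O2-C8. C1-N4 drops to a single bond, and C6-C8 drops to a single bond.

What does each partner bring to these bonds? In the nitrone, N4 bears the formal positive charge and a methyl group, and O2 bears the formal negative charge. C1 bears one hydrogen and an acetyl group, attached through its carbonyl carbon. In the alkene, C6 bears one hydrogen and a methoxy group, and C8 is a methylene end.

What does the product look like? C1, N4, O2, C8 and C6 make up a ring of five atoms as drawn, and the formal charges on N4 and O2 are gone. C1 and C6 are its two stereocentres.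

Which shape does the saddle point take? It is endo, with methoxy as the reference group, and s-trans at the carbonyl group on C1.

Barriers are heights above the separated molecules; the geometries are those optimised in the gas phase, and a solvent model enters by single-point energies on them; the level is B3LYP-D3(BJ)/def2-SVP throughout, and the kind of energy is electronic.

From the gas phase to a conductor-like polarizable continuum model of acetonitrile this step's barrier goes from 12.8 kcal/mol to 15.7 kcal/mol, and the shift is +2.9 kcal/mol.

Taking the 489 counted steps of the class together, the shifts centre on a median of +3.0 kcal/mol, with eight of ten inside +1.6 kcal/mol to +4.4 kcal/mol; this step, itself counted, lies within that span.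

For a further step that belongs to this class, add 3.0 kcal/mol to the value in the gas phase, and the result estimates that step's barrier in the conductor-like model of acetonitrile; the margin on that is 1.4 kcal/mol, the span's greatest distance from the median; such a margin leaves the continuum model's own error aside.

Worked through for this step, 12.8 kcal/mol plus 3.0 kcal/mol equals 15.8 kcal/mol; computed in the conductor-like model of acetonitrile, the barrier is 15.7 kcal/mol, so that 0.1 kcal/mol lies between the two, inside the margin; with nothing added the gap would be 2.9 kcal/mol.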